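`CC[B:6](CC)[CH2:9]/[CH:4]=[CH:3]/Cl>>CC[B:6](CC)[C@H:3](Cl)[CH:4]=[CH2:9]`

`CC/[CH:3]=[CH:4]/[CH2:9][B:6](CC)CC>>CC[C@H:3]([CH:4]=[CH2:9])[B:6](CC)CC`

Each of the two reactions drawn here, read from left to right, is a 1,3-borotropic shift of an allylboron compound.

Both the chloro member and the ethyl member share one frame: a boron atom, B6, carries two ethyl groups and a three-carbon allyl chain, bound through its methylene end, C9. The chain runs C9, C4, C3, with a double bond between C4 and C3, drawn trans. The two ethyl groups on boron stay as they are in both reactions. In each reaction, boron shifts from one end of the chain to the other. The B6-C3 bond forms and the B6-C9 bond breaks. The C4-C3 bond drops to a single bond, and the C9-C4 bond rises to a double bond. The one group that differs stands on C3: a chlorine atom in the chloro member, an ethyl group in the ethyl member. It sits directly on a reacting atom, the carbon that takes the new bond to boron. In each product, C3 bears boron, that group, one hydrogen and a vinyl group made of C4 and C9, with C9 now the terminal methylene. C3 is a stereocentre in both products, and each is drawn as one definite configuration.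

The barriers are given at B3LYP-D3(BJ)/def2-SVP, in the gas phase, all of them; either member's barrier starts from the reactant at its lowest located minimum; at 1.0 kcal/mol or less a gap counts as too close to call; no structure is optimised anew for the other kind of energy: geometries and harmonic frequencies are those of B3LYP-D3(BJ)/def2-SVP; the zero-point-corrected energy is the electronic energy plus the zero-point energy of the harmonic vibrations.

The barriers in electronic energy are 15.1 kcal/mol for the chloro member and 13.8 kcal/mol for the ethyl member: the ethyl member has the lower barrier, by 1.3 kcal/mol.

In the zero-point-corrected energy one finds a barrier of 16.5 kcal/mol for the chloro member and of 15.4 kcal/mol for the ethyl member; between the two lies a gap of 1.1 kcal/mol, the ethyl member being the lower.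

Going from electronic energy to the zero-point-corrected energy, the barrier of the chloro member moves by +1.4 kcal/mol, that of the ethyl member by +1.6 kcal/mol; the gap between the two, counted as the ethyl member's barrier less the chloro member's, changes from -1.3 kcal/mol to -1.1 kcal/mol, by 0.2 kcal/mol.

Over 90 counted pairs, made of 91 reactions of this class, a barrier's move has a median size of 0.7 kcal/mol, a gap's move one of 0.2 kcal/mol, and eight of ten gaps move by no more than 0.4 kcal/mol; 56 of the pairs have a gap that is called in electronic energy: in the zero-point-corrected energy the order is kept in 54 of these, turned round in none and too close to call in 2; the count takes in this pair too.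

Turning to a further pair of the class, the gap in electronic energy carries over to the zero-point-corrected energy as it is, within 0.4 kcal/mol in eight cases of ten; against a gap's 0.2 kcal/mol, a barrier's own median move is 0.7 kcal/mol: twice as much or more; these numbers are on the change of the kind of energy alone, not on how true the harmonic treatment is.

For this pair the gap's move is 0.2 kcal/mol: within the 0.4 kcal/mol that covers eight cases of ten; the order of the two holds, with the ethyl member the lower in electronic energy as in the zero-point-corrected energy.

How often such an estimate holds was counted on some computed cases of the class; for further cases it may hold less often.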